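`CC(C)(C)[N+:9](=[CH2:4])[O-:6].Br[C:1]#[CH:7]`

The question is which bonds change in this reaction of a nitrone with a bromoalkyne, and how far and which way its barrier is corrected. A tert-butyl group sits on N9 of the nitrone and a bromine on C1 of the alkyne, in `CC(C)(C)[N+:9](=[CH2:4])[O-:6].Br[C:1]#[CH:7]>>CC(C)(C)[N:9]1[CH2:4][CH:7]=[C:1](Br)[O:6]1`.

The step drawn here, read from left to right, is a 1,3-dipolar cycloaddition of a nitrone to an alkyne.

The reacting part of the nitrone is the chain C4, N9, O6. C4 is a methylene carbon with two hydrogens and a double bond to N9. N9 carries the tert-butyl group and a formal positive charge. O6 is joined to N9 by a single bond and carries a formal negative charge. The alkyne has two carbons joined by a triple bond: C1 bears the bromine and C7 bears the one hydrogen.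

The two ends of the chain, C4 and O6, are the atoms that bond to the alkyne. Two bonds form. C4-C7 forms between the methylene carbon and the hydrogen-bearing alkyne carbon. O6-C1 forms between the oxygen and the bromine-bearing alkyne carbon. C4-N9 drops to a single bond, and C7-C1 drops to a double bond. N9-O6 is drawn as a single bond on both sides of the arrow. The formal charges on N9 and O6 are gone in the product, and its new ring of five atoms runs N9, C4, C7, C1, O6, with the bromine on C1 beside O6.

Both barriers count from the separated molecules, at B3LYP-D3(BJ)/def2-SVP in the gas phase, with geometries and harmonic frequencies of that level; in this class two molecules meet at the saddle point. Zero-point energy is what a molecule's vibrations keep at absolute zero; a barrier takes in its change from starting point to saddle point. The barrier goes from 7.3 kcal/mol in electronic energy to 8.3 kcal/mol with zero-point energy: by +1.0 kcal/mol. 203 reactions counted for the class: a median correction of +1.1 kcal/mol, four in five between +0.8 kcal/mol and +1.4 kcal/mol. A margin of 0.3 kcal/mol around the electronic barrier plus 1.1 kcal/mol took in at least four in five of these reactions: keep it for a further reaction. For this reaction the sum is 8.4 kcal/mol, the computed barrier 8.3 kcal/mol: a gap of 0.1 kcal/mol, inside the margin.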